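Drawn as `c1c(CC)ccc2oc(-c3cc(/N=C/c4c(c(C)ccc4)O)c[c:7]c3OC[CH:8]=[CH2:5])nc21>>Oc1c(/C=N/c2cc(c3OC[C@H:8]([c:7]3c2)[CH2:5])-c2oc3ccc(cc3n2)CC)cccc1C`, the step concerns C7, a carbon of the central benzene ring that has an open valence and carries no substituent. One neighbour of C7 is the ring carbon bearing the ether oxygen. That oxygen holds a methylene group, which in turn holds C8, and C8 is doubly bonded to the terminal carbon C5. The other neighbour of C7 carries hydrogen, and the next ring carbon beyond it bears the imine nitrogen. The benzoxazole sits on the far side of the ether-bearing carbon. The C8-C7 bond forms, and C5-C8 falls to a single bond. In the product, C5 is a methylene group on C8, outside the new ring, and it holds the open valence. As drawn, the step is a five-membered ring closure by an aryl radical onto an allyl group. How far apart are C7 and C8 at the saddle point, and what has happened to the double bond there? The calculated geometry has a C8-C7 length of 2.33 Å in the transition state and a C5-C8 distance of 1.34 Å at the saddle. Set beside these values are a C5-C8 distance of 1.32 Å at the reactant end of the path and a C5-C8 distance of 1.48 Å at the product end. The new ring bond has C8-C7 at 1.52 Å in the path's last minimum. What remains is the energy profile. The neural network potential OrbMol v2 gave both geometries and energies. Gas-phase electronic energy is meant, measured from the minimum on the reactant side. How high is the climb to the saddle point? The step has a barrier of 2.3 kcal/mol. And where does the product lie? The calculation places it at a reaction energy of -34.8 kcal/mol, between the path's two minima. The path began from one initial conformer. The potential imitates ωB97M-V/def2-TZVPD.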